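`C[C:7]1=[CH:3][C@@H:2](C2OCCO2)[O:6]1`

Study notes: one saddle point, several barriers. The left-hand molecule holds a four-membered ring with one oxygen, and a five-membered ring with two oxygens hangs off it. That second ring sits on C2, which also bears one hydrogen and is bonded to O6 and C3. C7 carries the methyl group, is bonded to O6 and is double-bonded to C3, which has one hydrogen.

The step as drawn: `C[C:7]1=[CH:3][C@@H:2](C2OCCO2)[O:6]1>>C[C:7](/[CH:3]=[CH:2]\C1OCCO1)=[O:6]`. Reading the two sides against each other, O6-C2 breaks. O6-C7 rises to a double bond, C3-C2 rises to a double bond, and C7-C3 drops to a single bond.

The step drawn here, read from left to right, is a four-electron ring opening of a 2H-oxete.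

How high is the saddle point between the two sides? How many numbers go by the name of barrier for this one saddle point? From which minimum does the count start, and where does the step end?

First the convention: what follows is electronic energy at ωB97M-V/def2-TZVP on geometries from B3LYP-D3(BJ)/def2-SVP in the gas phase wherever nothing else is named, with each barrier counted from the reactant at its lowest located minimum. On that footing the calculation has a barrier of 31.1 kcal/mol in electronic energy above the reactant at its lowest located minimum at ωB97M-V/def2-TZVP//B3LYP-D3(BJ)/def2-SVP in the gas phase.

Now through the kinds of energy, one rung at a time. The first rung is a barrier of 29.2 kcal/mol in electronic energy with zero-point energy above the reactant at its lowest located minimum at ωB97M-V/def2-TZVP//B3LYP-D3(BJ)/def2-SVP in the gas phase. The next rung is a barrier of 29.2 kcal/mol in enthalpy above the reactant at its lowest located minimum at ωB97M-V/def2-TZVP//B3LYP-D3(BJ)/def2-SVP in the gas phase. Then comes a barrier of 29.5 kcal/mol in free energy (harmonic, 1 atm) above the reactant at its lowest located minimum at ωB97M-V/def2-TZVP//B3LYP-D3(BJ)/def2-SVP in the gas phase.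

The treatment of low modes after Grimme gives each vibration an entropy between that of a harmonic oscillator and that of a free rotor, closer to the rotor the softer the vibration, while zero-point energy and enthalpy stay harmonic. That rung stands at a barrier of 29.3 kcal/mol in free energy (low modes after Grimme, 1 atm) above the reactant at its lowest located minimum at ωB97M-V/def2-TZVP//B3LYP-D3(BJ)/def2-SVP in the gas phase.

Next, the standard state. Switching it on the harmonic rung gives a barrier of 29.5 kcal/mol in free energy (harmonic, 1 M) above the reactant at its lowest located minimum at ωB97M-V/def2-TZVP//B3LYP-D3(BJ)/def2-SVP in the gas phase. The same switch on the Grimme rung gives a barrier of 29.3 kcal/mol in free energy (low modes after Grimme, 1 M) above the reactant at its lowest located minimum at ωB97M-V/def2-TZVP//B3LYP-D3(BJ)/def2-SVP in the gas phase.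

Then the starting point of the count. Everything up to here starts from the lowest minimum of the reactant. The minimum at the reactant end of the path is a starting point of its own, and from there the calculation has a barrier of 30.1 kcal/mol in electronic energy above the minimum at the reactant end of the path at ωB97M-V/def2-TZVP//B3LYP-D3(BJ)/def2-SVP in the gas phase.

Last, where the step leads. The step has a reaction energy of -20.9 kcal/mol in electronic energy between the minima at the two ends of the path at ωB97M-V/def2-TZVP//B3LYP-D3(BJ)/def2-SVP in the gas phase. The same path carries a reaction energy of -24.5 kcal/mol in electronic energy between the minima at the two ends of the path at B3LYP-D3(BJ)/def2-SVP in the gas phase.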